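Let us put the step on the board: `C1C[C:2](=[CH2:9])[C:5]1=[CH2:7].O=C[C:3]#[C:6]c1ccccc1>>O=C[C:3]1=[C:6](c2ccccc2)[CH2:9][C:2]2=[C:5](CC2)[CH2:7]1`.

The forecaster thought of the four-membered ring straight away: it would keep the two methylene ends in place for the alkyne. It expected no conformational penalty before those ends meet the triple bond, and it guessed a barrier from that. The forecaster reasoned that a symmetric diene would leave any inequality of the forming bonds to the alkyne. It reasoned that the aldehyde group on C3 would pull electron density from the triple bond and make C6 the more electron-poor site. The phenyl ring on C6 should help, by conjugation, with any charge developing at that carbon. So C9-C6 was expected to be the shorter forming bond and C7-C3 the longer one, and the forecaster guessed a length for each. The forecaster pictured both forming bonds still stretched and the triple bond only partly bent, and it concluded that the transition state would be central.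

Now we turn to the calculation.

As drawn, from left to right, this step is a Diels-Alder reaction with an alkyne as the dienophile.

Turning an acyl group about its bond to the alkyne carbon can give more than one saddle point, and only one of them is given here, so its barrier is not shown to be the lowest; a check of eight reactions of amide, aldehyde, trifluoromethyl ketone and diester alkynes (b3lyp-d3bj with def2-svp, up to five starts each) found two to four, the two lowest about the same in height on six, close on two.

Partner A is `[CH2:7]=[C:5]1CC[C:2]1=[CH2:9]`, which bears C2, C5, C7 and C9, and partner B is `O=C[C:3]#[C:6]c1ccccc1`, which bears C3 and C6.

We read the drawing next. C7 ends up on C3 and C9 on C6, so the new ring in the product has six members: C3, C6, C9, C2, C5 and C7. C5-C2 rises to a double bond. C7-C5 drops to a single bond, and C2-C9 drops to a single bond as well. C3-C6 starts as a triple bond and stands as a double bond in the product. The aldehyde group stays on C3, the phenyl ring stays on C6, and the four-membered ring stays attached through C2 and C5.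

How high is the climb to that ring closure? We fix our terms: what follows is electronic energy at ωB97X-D/def2-TZVP on geometries from B3LYP-D3(BJ)/def2-SVP in the gas phase, with each barrier counted from the separated molecules, wherever nothing else is named. For this step the calculation gives a 21.3 kcal/mol barrier in electronic energy above the separated molecules at ωB97X-D/def2-TZVP//B3LYP-D3(BJ)/def2-SVP in the gas phase. The blind forecast of 19.0 kcal/mol for the barrier in electronic energy above the separated molecules at ωB97X-D/def2-TZVP//B3LYP-D3(BJ)/def2-SVP in the gas phase was 2.3 kcal/mol too low. At the other end of the step stands a reaction energy of -62.6 kcal/mol in electronic energy between the separate, relaxed molecules of the two sides at ωB97X-D/def2-TZVP//B3LYP-D3(BJ)/def2-SVP in the gas phase.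

Next we look at the geometry of the transition state, one forming bond at a time. The optimised structure has a C7-C3 distance of 2.39 Å at the transition state. The forecast of 2.40 Å for C7-C3 was 0.01 Å too long, which counts as a hit. The other forming bond stands at a C9-C6 distance of 2.20 Å. The forecast of 2.20 Å for C9-C6 was exactly right, which counts as a hit. For scale, we write beside them a C7-C3 distance of 1.52 Å at the product end of the path and a C9-C6 distance of 1.52 Å.

We need one more convention on the board: charges are IAO charges and bond orders are Wiberg bond orders in the IAO basis, at B3LYP-D3(BJ)/def2-SVP. Which way do electrons move between the two molecules? We note that the gap from the HOMO of partner A to the LUMO of partner B at B3LYP-D3(BJ)/def2-SVP, 3.9 eV, is smaller than the gap from the HOMO of partner B to the LUMO of partner A at B3LYP-D3(BJ)/def2-SVP, 5.9 eV. Partner A has given up 0.16 e of charge at the transition state, and partner B has taken up 0.16 e of charge at the transition state.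

Now the bonds themselves. The computed structure carries a C7-C3 bond order of 0.25 at the transition state and a C9-C6 bond order of 0.34. Partner A's own bonds show a C5-C2 bond order of 1.27, a C7-C5 bond order of 1.57 and a C2-C9 bond order of 1.51. Partner B's alkyne bond shows a C3-C6 bond order of 2.33. We write the progress beside each forming bond: C7-C3 has made 24% of its change in bond order, and C9-C6 has made 34% of its change in bond order. On average the two forming bonds stand at 29% of their change in bond order, and we add a synchronicity of 0.84 at the transition state to the board. The blind forecast that the transition state would be central does not hold: this is an early transition state.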